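`C[C:2](=O)[CH:6](N)/[C:5](N)=[CH:9]\C`

Let me read the drawing. C2 is a carbonyl carbon with a methyl group on it. C6 is its neighbour, and C6 carries an amino group and one hydrogen. C5 sits next to C6 and carries a second amino group. C9 is double-bonded to C5 and carries a methyl group. Here is the reaction: `C[C:2](=O)[CH:6](N)/[C:5](N)=[CH:9]\C>>C[C:2](=O)[CH:9](C)/[C:5](N)=[CH:6]/N`. I read the change off the two sides. C2-C9 forms. C6-C2 breaks. C5-C9 drops to a single bond. C6-C5 rises to a double bond. So the acetyl group moves from C6 to C9. Four atoms take part: C2, C6, C5 and C9.

Now for what one would expect from the structures. The forecaster pictured an acyl group moving across a three-carbon unit. The forecaster thought such a shift would be geometrically awkward. The forecaster argued that the amino groups on C6 and C5 would make the allyl fragment rich in electrons. The forecaster expected the departing acetyl group to carry positive character. That polarization should loosen C6-C2 before C2-C9 has formed. The forecaster concluded that the path would show a bond-breaking stage and a bond-forming stage. The amino groups should bring the barrier down from what a plain hydrocarbon acyl shift would demand. The cost of breaking a carbon-carbon single bond should still stay in the barrier. The forecaster judged that the transition state would lie midway between reactant and product.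

I follow the path now. Unless something else is named, an energy here is an electronic energy at B3LYP-D3(BJ)/def2-SVP in the gas phase, and a barrier is counted from the minimum at the reactant end of the path. The bond orders are of Wiberg's kind, in the IAO basis and the charges are IAO charges. The atoms to watch are C2, C9 and C6. At 2% of the stretch of the path in which the bonds change the electronic energy at B3LYP-D3(BJ)/def2-SVP in the gas phase is 16.7 kcal/mol above the minimum at the reactant end of the path, with C2-C9 at 2.45 Å (bond order 0.10), C6-C2 at 1.57 Å (0.91).

I commit to finding the top. Where does the transition state lie? The transition state comes at 46% of the stretch of the path in which the bonds change. The blind forecast that the transition state would be central holds: judged by how far the bond changes have come, the transition state is central.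

How high is that point? The path shows a barrier in electronic energy above the minimum at the reactant end of the path at B3LYP-D3(BJ)/def2-SVP in the gas phase that comes to 45.6 kcal/mol. Beside it stands a barrier in electronic energy above the minimum at the reactant end of the path at ωB97M-V/def2-TZVP//B3LYP-D3(BJ)/def2-SVP in the gas phase that comes to 47.4 kcal/mol. For the height, the blind forecast of 32.0 kcal/mol for the barrier in electronic energy above the minimum at the reactant end of the path at B3LYP-D3(BJ)/def2-SVP in the gas phase came out 13.6 kcal/mol too low.

Do C2-C9 and C6-C2 change together or one after the other? C2-C9 is half changed at 41% of the stretch of the path in which the bonds change, and C6-C2 is half changed at 53% of that stretch. At the transition state, C6-C2 is less advanced than C2-C9. On the sequence, the blind forecast that C6-C2 would change before C2-C9 along the path has the numbers leaning against it: they put C2-C9 ahead, though not by enough on every measure for a firm call. The shape of the path comes next: the forecast that the path would run in two stages does not hold: along the path the bonds change in one stage.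

I return to C2-C9 and C6-C2 once more. At 100% of the stretch of the path in which the bonds change the electronic energy at B3LYP-D3(BJ)/def2-SVP in the gas phase is 14.5 kcal/mol above the minimum at the reactant end of the path, with C2-C9 at 1.55 Å (bond order 0.93), C6-C2 at 2.47 Å (0.08). At 100% of that stretch the path is not yet at its end: the energy there lies 16.9 kcal/mol above the minimum at the product end of the path. The step has a -2.4 kcal/mol reaction energy in electronic energy between the minima at the two ends of the path at B3LYP-D3(BJ)/def2-SVP in the gas phase.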